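The reactant `C[CH2:1][N:2](N)[C:9]#[C:3]O` carries three groups on the nitrogen N2: the ethyl group, bound through its methylene carbon C1, an amino group, and the alkyne carbon C9. The other alkyne carbon, C3, bears a hydroxy group. In the product `[H]/[O+]=[C-:3]/[C:9](=[N:2]\N)[CH2:1]C` the ethyl group stands on C9, N2 keeps its amino group and is drawn with a double bond to C9, and C3 is drawn with a formal negative charge next to a positively charged oxygen. Two bonds are therefore exchanged between the two drawings. C1-N2 breaks. C1-C9 forms. As drawn, N2-C9 rises to a double bond, C9-C3 drops to a single bond, and the bond from C3 to oxygen rises to a double bond. The three atoms C1, N2 and C9 are the reacting atoms, so the transition state holds a ring of three atoms, with the methylene carbon bound to both neighbours of the N2-C9 bond.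

What would one expect from the structures alone? The forecaster pictured the methylene carbon bridging N2 and C9 at roughly equal distances, and it expected the breaking bond to be slightly the shorter of the two. The forecaster reasoned that a nitrogen-carbon bond is short in the reactant, so that a small stretch should already remove a good share of its bond order. The forecaster argued that a forming carbon-carbon bond at the guessed distance would hold only a minority of its final order, so it expected the breaking bond to be further advanced. On the energy, the forecaster reasoned that a strong sigma bond to nitrogen would have to break with little help from a vacant orbital on the accepting carbon. The forecaster thought that C9 would become electrophilic only as the pi system shifts, and it expected a high barrier for that reason.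

The geometry comes next. The calculation gives lengths of 1.92 Å for C1-C9 and 1.98 Å for C1-N2 at the transition state. The guess that the breaking bond would be slightly the shorter did not hold. For the forming bond, the forecast of 2.02 Å for C1-C9 came out 0.10 Å too long, which counts as a hit. For the breaking bond, the forecast of 1.90 Å for C1-N2 came out 0.08 Å too short, which counts as a hit.

How far has each bond come at these distances? A convention is needed here: the bond orders are of Wiberg's kind, in the IAO basis and the charges are IAO charges, at B3LYP-D3(BJ)/def2-SVP on the data set's geometries. The calculation gives a C1-C9 bond order of 0.37 at the transition state and a C1-N2 bond order of 0.44. On the shares of change: C1-C9 has made 38% of its change in bond order, and C1-N2 has made 56% of its change in bond order. The blind forecast that C1-N2 would be further along than C1-C9 at the transition state has the numbers leaning in its favour: they put C1-N2 ahead, though not by enough on every measure for a firm call. The two other bonds at C9 show an N2-C9 bond order of 1.24 at the transition state and a C9-C3 bond order of 2.08. By the calculation, on average the two forming and breaking bonds stand at 47% of their change in bond order, and the saddle point is central.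

The remaining question is what this three-membered arrangement costs. On the convention: energies are given in electronic energy at B3LYP-D3/TZVP in the gas phase, unless something else is named, and a barrier is counted from the reactant as the data set optimised it on its own. The energies are the RGD1 data set's own, at B3LYP-D3/TZVP; the set assigned the saddle point to this reaction with a trained classifier and reports no path followed from it at a DFT level; bond orders and charges are ours, at B3LYP-D3(BJ)/def2-SVP on the data set's geometries. The calculation gives a 57.5 kcal/mol barrier in electronic energy at B3LYP-D3/TZVP in the gas phase (above the reactant as the data set optimised it on its own). On the height, the blind forecast of 48.0 kcal/mol for the barrier in electronic energy at B3LYP-D3/TZVP in the gas phase (above the reactant as the data set optimised it on its own) came out 9.5 kcal/mol too low. For the two sides the calculation gives a reaction energy of -2.5 kcal/mol in electronic energy at B3LYP-D3/TZVP in the gas phase (between the molecules of the two sides, each as the data set optimised it on its own). For the back reaction the calculation gives a reverse barrier of 59.9 kcal/mol in electronic energy at B3LYP-D3/TZVP in the gas phase (above the product as the data set optimised it on its own).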